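In `[H]/[N:1]=[C:4](/[CH:8]=[N:3]\O)[NH:7]N>>N[NH:7][N:3](O)[CH:8]=[C:4]=[NH:1]`, C4 of the reactant holds the imine nitrogen N1, which bears one hydrogen, and the hydrazine chain through N7, while its neighbour C8 holds one hydrogen and the oxime nitrogen N3, which bears the hydroxyl group. The bonds that change in this step: a nitrogen-nitrogen bond forms, a carbon-nitrogen bond breaks, a carbon-carbon single bond becomes a double bond and a carbon-nitrogen double bond becomes a single bond; the members of its class, steps that start from one molecule, drawn from a public data set and recomputed here, share this pattern. Membership goes by the changing bonds and by which of them share an atom, not by what else the molecule bears; the largest member has 9 non-hydrogen atoms. The reactant is an open-chain molecule of seven non-hydrogen atoms: two carbons, four nitrogens and one oxygen. Its backbone runs N1, C4, C8, N3, with the oxygen at the N3 end. N7 carries one hydrogen and a terminal amino group, and it links that amino group to the carbon backbone. In the step N7 leaves carbon for nitrogen: N7-C4 breaks and N7-N3 forms, and the atoms N7 and N3 stand three bonds apart in the reactant. C4-C8 rises to a double bond and C8-N3 drops to a single bond. At the saddle point four of the five labelled atoms form a ring, and the fifth lies outside it. The product is an isomer of the reactant, and what is new in it is a chain of three nitrogens, N3, N7 and the amino nitrogen, with N3 bearing the hydroxyl group and C8 as well. C4 now bears two double bonds, one to C8 and one to N1, and nothing else. The geometries come from B3LYP-D3(BJ)/def2-SVP; the barriers, electronic energies in the gas phase, count from the minimum at the reactant end of the path. 82.5 kcal/mol at M06-2X/def2-TZVP, 80.7 kcal/mol at ωB97M-V/def2-TZVP: this step's barrier moves by -1.8 kcal/mol between the two. Over 67 steps of the class, computed alike, that change has a median of -1.4 kcal/mol; its middle eight tenths run from -2.2 kcal/mol to -0.8 kcal/mol: this step lies inside that span. For a next step computed alike expect the barrier at ωB97M-V/def2-TZVP within 0.8 kcal/mol of its barrier at M06-2X/def2-TZVP plus the class's median: eight of ten or more of the counted steps lay inside. If nothing is added, this step's barrier at M06-2X/def2-TZVP is 1.8 kcal/mol off the one at ωB97M-V/def2-TZVP; with the median added the sum reads 81.1 kcal/mol and misses by 0.4 kcal/mol: within the allowance. This step is itself among the 67 steps counted.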